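Here is the step on the board today: `C/[N:7]=[CH:5]/[CH:1]=[C:2](/c1ccoc1)[CH3:4]>>C[NH:7]/[CH:5]=[CH:1]\[C:2](c1ccoc1)=[CH2:4]`. The forecaster thought first of the end that receives the hydrogen. As drawn, from left to right, this step is a [1,5] sigmatropic shift of hydrogen from a methyl group, cis to the imine carbon and facing the lone pair of nitrogen, to the nitrogen of a 1-azadiene, giving a dienamine. Now read the labels with me. C2 carries the furan ring and the methyl carbon C4. C1 joins C2 to C5, and C5 is doubly bonded to N7, which bears a methyl group of its own. As drawn, H4-N7 forms and H4-C4 breaks. C4-C2 and C1-C5 rise to double bonds, while C2-C1 and C5-N7 drop to single bonds.

What would a nitrogen at the receiving end do for the barrier? The forecaster reasoned that nitrogen would take up the hydrogen better than a carbon terminus, because the lone pair of the enamine would already sit partly on the imine nitrogen. The forecaster concluded that this would lower the barrier against an all-carbon shift. Against that, the forecaster judged that breaking the bond from a methyl carbon to its hydrogen would be costly. The forecaster inferred a barrier from those two thoughts.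

And where should the hydrogen sit at the top? The transition state should be roughly symmetric, with H4 about midway between C4 and N7. The forecaster reasoned that the distance to nitrogen would be slightly shorter, because a bond from nitrogen to hydrogen should be intrinsically shorter than one from carbon to hydrogen. The forecaster expected a transition state lying centrally along the path.

Now you can turn to the calculation. Here the level is ωB97M-V/def2-TZVP//B3LYP-D3(BJ)/def2-SVP in the gas phase, energies are told in electronic energy with zero-point energy and a barrier is measured from the minimum at the reactant end of the path, save where something else is named. How high is the climb? The barrier in electronic energy with zero-point energy above the minimum at the reactant end of the path in the gas phase, always with the saddle point and the minima on both sides as optimised at B3LYP-D3(BJ)/def2-SVP, comes to 22.6 kcal/mol at B3LYP-D3(BJ)/def2-SVP, 24.8 kcal/mol at M06-2X/6-311+G(d,p), 25.2 kcal/mol at M06-2X/def2-TZVP, 23.7 kcal/mol at ωB97X-D/def2-SVP and 25.7 kcal/mol at ωB97M-V/def2-TZVP. The blind forecast of 33.0 kcal/mol for the barrier in electronic energy with zero-point energy above the minimum at the reactant end of the path at ωB97M-V/def2-TZVP//B3LYP-D3(BJ)/def2-SVP in the gas phase was 7.3 kcal/mol too high. And what separates the two ends of the step? The calculation assigns it a reaction energy of 4.7 kcal/mol at ωB97M-V/def2-TZVP//B3LYP-D3(BJ)/def2-SVP in the gas phase, in electronic energy with zero-point energy, between the minima at the two ends of the path.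

Next, look at the saddle point itself, which has a single imaginary frequency of 1777i cm-1. Of the stretching of the two forming and breaking bonds in the imaginary mode, H4-N7 makes up 51%, and of the stretching of the two forming and breaking bonds in the imaginary mode, H4-C4 makes up 49%. Take the bond that breaks, with H4-C4 measuring 1.09 Å at the reactant end of the path. The optimised structure has H4-C4 measuring 1.41 Å at the transition state. The forecast of 1.38 Å for H4-C4 was 0.03 Å too short, which counts as a hit. Now cross over to the nitrogen side, where the saddle point has H4-N7 measuring 1.31 Å. The forecast of 1.33 Å for H4-N7 was 0.02 Å too long, which counts as a hit. The finished bond stands at H4-N7 measuring 1.02 Å at the product end of the path.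

You need a yardstick for the electrons as well: the bond orders are of Wiberg's kind, in the IAO basis and the charges are IAO charges, at B3LYP-D3(BJ)/def2-SVP. What happens to the charge on the moving atom? The calculation has 0.17 e on H4 at the reactant end of the path and 0.22 e on H4 at the transition state. Its old partner carries -0.41 e on C4 at the reactant end of the path and -0.47 e on C4 at the transition state.

Now the bonds. The saddle point has an H4-N7 bond order of 0.46 and an H4-C4 bond order of 0.43. Along the backbone you find a C4-C2 bond order of 1.30 and a C1-C5 bond order of 1.35. Beside these stand a C2-C1 bond order of 1.40 and a C5-N7 bond order of 1.53. How far have the two bonds to hydrogen come? H4-N7 stands at 50% of its change in bond order, and H4-C4 stands at 54% of its change in bond order. The two forming and breaking bonds have made 52% of their change in bond order on average. The blind forecast that the transition state would be central holds: the transition state is central.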